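Which bonds have to be made and broken in `C[C@@H](c1ccc(Cl)cc1)[CH:1]=[O+:9][BH-:4](C)C>>C[C@@H](c1ccc(Cl)cc1)[CH2:1][O:9][B:4](C)C`, and what happens at each reacting atom?

H4-C1 is the bond that has to be made, and B4-H4 is the bond that has to be broken. The step drawn here, read from left to right, is a hydride shift from boron to carbon in the Lewis adduct of a borane and a carbonyl compound. Let us read the drawing one side at a time. The left side is a single molecule: dimethylborane, with its boron B4, bound to the carbonyl oxygen O9 of an aldehyde. That aldehyde is a propanal with a para-chlorophenyl group on the stereocentre next to C1. As drawn, B4 has four bonds, two of them to methyl groups and one to H4, and it carries a formal minus charge. O9 carries a formal plus charge, and it is joined to the carbonyl carbon C1 by a double bond. C1 bears one hydrogen of its own at this stage.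

The right side is again a single molecule, a borinic ester: a dimethylboryl group on the oxygen of the primary alcohol with the same carbon skeleton as the aldehyde. The former H4 is bonded to C1 here, and C1 has become a methylene carbon with two hydrogens. C1-O9 drops to a single bond. B4 has three bonds on this side, and neither B4 nor O9 carries a formal charge.

In this class one molecule becomes another; both reaction energies are differences between the reactant and the product, each at its lowest located minimum, product side less reactant side; geometries, harmonic frequencies and energies are all computed at B3LYP-D3(BJ)/def2-SVP in the gas phase; each species counts as an ideal gas at 1 atm, 298.15 K. The electronic reaction energy of this step, -47.0 kcal/mol, becomes -43.2 kcal/mol in free energy: the correction amounts to +3.8 kcal/mol. By itself the entropy term is +1.5 kcal/mol: no molecule is gained or lost, so little free motion is traded for vibration or back; the rest of the correction, +2.3 kcal/mol, is zero-point energy and thermal enthalpy. Over 14,077 computed steps of every class in which one molecule becomes another (up to 26 non-hydrogen atoms), the median of the corrections is 0.0 kcal/mol and four in five fall between -1.7 kcal/mol and +2.8 kcal/mol; a step of an unknown class can go by its electronic reaction energy alone, give or take 2.8 kcal/mol. In this one class 253 steps are counted: median correction +2.8 kcal/mol, four fifths of them between +1.7 kcal/mol and +3.7 kcal/mol; this step lies over that range. The reaction energy in free energy of a further step of this class is estimated by its electronic reaction energy plus 2.8 kcal/mol, the margin being 1.1 kcal/mol, as far as that range reaches from the median; such a margin covers the correction alone and says nothing of how accurate either reaction energy is. Worked on this step, the rule by the count of molecules keeps -47.0 kcal/mol; computed: -43.2 kcal/mol; 3.8 kcal/mol apart, outside the count's margin of 2.8 kcal/mol. The class's rule, worked likewise: -47.0 kcal/mol plus 2.8 kcal/mol gives -44.2 kcal/mol, 1.0 kcal/mol from the computed -43.2 kcal/mol, inside the class's margin of 1.1 kcal/mol; here the class's rule comes nearer; a step beyond the end of the class's range that lies nearer the median can still lie inside the class's margin, which is that range's longer side.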